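`[H]/N=[C:7](/C)[C:1](=O)/[C:4](C)=[N:8]\O`

C1 in `[H]/N=[C:7](/C)[C:1](=O)/[C:4](C)=[N:8]\O>>[H]/N=[C:7](/C)[N:8](O)[C:4](C)=[C:1]=O` is a ketone carbon: it carries a doubly bonded oxygen and stands between C7 and C4. The steps of its class are taken from two public data sets and computed anew: those in which the same pattern of bonds between the same elements forms, breaks and changes in order. C7 bears a methyl group and a double bond to a nitrogen that carries one hydrogen, which makes it an imine carbon. C4 bears the other methyl group and a double bond to N8, and N8 carries a hydroxyl group, which makes this end of the molecule an oxime. The reactant is an open chain of five carbons with the ketone at its centre, a methyl carbon at each end, and no ring. C7 and N8 stand three bonds apart along the path through C1 and C4, and they share no bond as drawn.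

In the step, C1-C7 breaks and C7-N8 forms. C1-C4 rises to a double bond, and C4-N8 drops to a single bond. At the saddle point the reacting atoms C1, C4, N8 and C7 form a ring of four atoms. No atom enters or leaves, and no hydrogen changes the atom that holds it: both methyl groups, the hydroxyl group, the imine nitrogen with its hydrogen and the oxygen on C1 stay on the atoms that bore them in the reactant. The product, `[H]/N=[C:7](/C)[N:8](O)[C:4](C)=[C:1]=O`, is an isomer of the reactant and a ketene: C1 now bears two double bonds, one to its oxygen and one to C4. N8 now bears three single bonds, to the hydroxyl oxygen, to C4 and to C7, and it links the ketene carbon C4 to the imine carbon C7.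

The geometries come from B3LYP-D3(BJ)/def2-SVP; the barriers, electronic energies in the gas phase, count from the minimum at the reactant end of the path. At M06-2X/def2-TZVP this step's barrier is 93.8 kcal/mol, at ωB97M-V/def2-TZVP 94.4 kcal/mol: a move by +0.6 kcal/mol. The 282 steps of its class computed alike show -0.1 kcal/mol in the median for that change, eight of ten between -0.8 kcal/mol and +1.0 kcal/mol: this step lies inside that span. The class's median move, -0.1 kcal/mol, is small: what counts on a next step of this class computed alike is the allowance: the barrier at M06-2X/def2-TZVP with the median added came within 1.1 kcal/mol of the barrier at ωB97M-V/def2-TZVP in eight of ten or more of these steps. For this step too the sum came within the allowance: 93.7 kcal/mol, 0.7 kcal/mol from its barrier at ωB97M-V/def2-TZVP; taken as it is, the barrier at M06-2X/def2-TZVP misses that at ωB97M-V/def2-TZVP by 0.6 kcal/mol; this step is itself among the 282 steps counted.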